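`COC(=O)OC(C)(C)[C:3]#[CH:7].C1CO[BH:1]O1>>COC(=O)OC(C)(C)/[CH:3]=[CH:7]/[B:1]1OCCO1`

`CC(C)(C(F)(F)F)[C:3]#[CH:7].C1CO[BH:1]O1>>CC(C)(C(F)(F)F)/[CH:3]=[CH:7]/[B:1]1OCCO1`

Read from left to right, both reactions drawn here are of one class: each is a hydroboration of an alkyne by a free monomeric borane, boron and hydrogen adding to one side over four centres.

The methoxycarbonyloxy member and the trifluoromethyl member differ at a single place: the group on the carbon that stands next to C3. In the methoxycarbonyloxy member, an oxygen atom joins this carbon to a carbonyl carbon, which in turn bears a methoxy group. In the trifluoromethyl member, this carbon is bonded instead to a carbon bearing three fluorine atoms. The rest of each alkyne is alike: the neighbouring carbon also bears two methyl groups and is bonded to C3, and C3 is triply bonded to the terminal carbon C7, which carries one hydrogen. The partner in both members is one borane, a five-membered ring of a boron atom, two oxygen atoms and two carbon atoms, in which B1 bears H1. Two bonds form and one breaks: C7-B1 forms, C3-H1 forms, and B1-H1 breaks. C7-C3, a triple bond in the alkyne, is a double bond in the product. The changed group therefore sits next to a reacting atom: its point of attachment is the neighbour of C3, and that neighbour gains and loses no bond. Each product is an alkene with the boron ring intact on C7, and the former H1 on C3; the boron ring and the carbon bearing the changed group are drawn trans across the double bond.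

At 1.0 kcal/mol or less a gap counts as too close to call; the kind of energy and the level stay the same throughout: electronic energy, at B3LYP-D3(BJ)/def2-SVP; the two barriers have the same kind of zero: the separated molecules; each structure is the one optimised in the gas phase, with the solvent model added by a single-point calculation.

For the methoxycarbonyloxy member the barrier in the gas phase is 29.4 kcal/mol, for the trifluoromethyl member it is 31.4 kcal/mol, a gap of 2.0 kcal/mol with the methoxycarbonyloxy member as the lower.

In a conductor-like polarizable continuum model of acetonitrile, the methoxycarbonyloxy member has a barrier of 28.9 kcal/mol and the trifluoromethyl member one of 31.2 kcal/mol; the gap is 2.3 kcal/mol, and the lower barrier is the methoxycarbonyloxy member's.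

The barriers move by -0.5 kcal/mol for the methoxycarbonyloxy member and by -0.2 kcal/mol for the trifluoromethyl member between the gas phase and the conductor-like model of acetonitrile; with its sign, as the trifluoromethyl member's barrier less the methoxycarbonyloxy member's, the gap reads +2.0 kcal/mol and then +2.3 kcal/mol: a move of 0.3 kcal/mol.

Over 37 counted pairs, made of 43 reactions of this class, the sizes of the moves have these medians: 1.0 kcal/mol for a barrier, 0.5 kcal/mol for a gap; for eight of ten gaps the move is 1.3 kcal/mol or less; counted over the 30 pairs whose gap is called in the gas phase: the same order in the conductor-like model of acetonitrile in 30, the other order in none, too close to call in none; this pair is among those counted.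

Turning to a further pair of the class, carry the gap over from the gas phase to the conductor-like model of acetonitrile unchanged and allow 1.3 kcal/mol, which covers eight cases of ten; a barrier by itself moves by 1.0 kcal/mol in the median, at least twice as far as a gap (0.5 kcal/mol); these numbers are on the change of medium alone, not on how true the continuum model is.

This pair's own move of the gap, 0.3 kcal/mol, lies within the 1.3 kcal/mol that covers eight cases of ten; the methoxycarbonyloxy member has the lower barrier in the gas phase and in the conductor-like model of acetonitrile alike: the order holds.

How often such an estimate holds was counted on some computed cases of the class; for further cases it may hold less often.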